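Groups at the reacting atoms, read off the drawing: `CS[C:9](=[S:6])[O:8][C@H:4](CCOC(C)=O)[CH3:7]>>CS[C:9]([SH:6])=[O:8].CC(=O)OCC[CH:4]=[CH2:7]`. The step drawn here, read from left to right, is a Chugaev elimination. On the left stands one molecule, a xanthate ester. C9 carries a methylthio group, a double bond to S6 and a single bond to O8. O8 links C9 to C4, a stereocentre as drawn, with one hydrogen, the methyl carbon C7 and a two-carbon chain that ends in an acetate ester. H7 is one of the three hydrogens on C7. On the right stand two molecules. One is a dithiocarbonate with a thiol group and a methylthio group on C9. The other is an acetate ester with a butenyl chain, an alkene at its end. One bond is new on the product side: H7-S6 forms. Two are gone: C7-H7 breaks, and C4-O8 breaks. O8-C9 rises to a double bond, C7-C4 rises to a double bond, and C9-S6 drops to a single bond. H7 passes from C7 to S6. At the transition state the reacting atoms form a ring of six atoms. The comparison is of electronic energies in the gas phase; by reaction energy is meant the difference between the separate, relaxed molecules of the two sides; the geometries come from B3LYP-D3(BJ)/def2-SVP and stay the same at both levels. The reaction energy of this step is 21.2 kcal/mol at B3LYP-D3(BJ)/def2-SVP, 14.4 kcal/mol at B3LYP-D3(BJ)/def2-TZVP: the reaction energy shifts by -6.8 kcal/mol. Among the 148 steps counted for this class, the median shift is -5.9 kcal/mol, with eight of ten between -7.3 kcal/mol and -5.0 kcal/mol; among those counted, this step lies inside that span. Given a further step of the class, its reaction energy at B3LYP-D3(BJ)/def2-SVP less 5.9 kcal/mol stands for the one at B3LYP-D3(BJ)/def2-TZVP, usually to within 1.4 kcal/mol (how far the span above reaches from its median); the margin is on the shift between the two levels alone, not on how accurate either level is. This step by the rule: 21.2 kcal/mol less 5.9 kcal/mol comes to 15.3 kcal/mol; at B3LYP-D3(BJ)/def2-TZVP the calculation gives 14.4 kcal/mol, a gap of 0.9 kcal/mol, inside the margin.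

How often such an estimate holds was counted on some computed cases of the class; for further cases it may hold less often.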